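`N[CH:7]=[O:5].CNC[CH3:4]`

Look at the ring of four reacting atoms at the saddle point: C7, O5, H4 and C4. The reaction as drawn holds all four: `N[CH:7]=[O:5].CNC[CH3:4]>>CNC[CH2:4][CH:7](N)[OH:5]`. The steps classed with this one are steps that start from two molecules, taken from a public data set and computed anew; they share one pattern of bonds with it: a carbon-carbon bond forms, a hydrogen-oxygen bond forms, a carbon-hydrogen bond breaks and a carbon-oxygen double bond becomes a single bond. Membership goes by the changing bonds and by which of them share an atom, not by what else the molecules bear; the largest member has 10 non-hydrogen atoms.

Now to this step. What are the two molecules? The one on the left is formamide: C7 carries an amino group and one hydrogen, and it is doubly bonded to O5. The one on the right is ethylmethylamine, a secondary amine whose nitrogen bears a methyl group and an ethyl group. Which carbon of the amine reacts? C4 is the terminal carbon of the ethyl group, two bonds from the nitrogen, and H4 is one of its three hydrogens. What changes between the named atoms? C4-H4 breaks and O5-H4 forms, which puts H4 on the oxygen. C7-C4 forms, the new bond that joins the two molecules, and C7-O5 drops to a single bond. What is new in the product? C7 now bears a hydroxyl group through O5, along with its amino group and its hydrogen, and C4 is a methylene group in a three-carbon chain that runs from the amine nitrogen to C7.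

In this class two molecules meet at the saddle point; level, geometries and harmonic frequencies: B3LYP-D3(BJ)/def2-SVP, gas phase; both barriers count from the separated molecules. Zero-point energy is what a molecule's vibrations keep at absolute zero; a barrier takes in its change from starting point to saddle point. This step's barrier: 72.7 kcal/mol in electronic energy, 71.3 kcal/mol with zero-point energy; the correction is -1.4 kcal/mol. Counted over 86 of the class's steps, the correction has a median of -2.0 kcal/mol; the middle four fifths reach from -2.9 kcal/mol to -1.0 kcal/mol; the step told here lies inside that range. On a further step of the class take 2.0 kcal/mol off the electronic barrier and keep a margin of 1.0 kcal/mol: that held in at least four of five counted steps. 72.7 kcal/mol less 2.0 kcal/mol leaves 70.7 kcal/mol; computed: 71.3 kcal/mol; the gap, 0.6 kcal/mol, lies inside the margin.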